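Start with what the drawing shows. The reactant `C/[C:8]([C:2]#N)=[C:3](\O)[O:4]N` is a tetrasubstituted alkene. C8 carries a methyl group and the cyano group, whose carbon is C2. C3, the other alkene carbon, carries a hydroxyl group and the oxygen O4, and O4 in turn bears an amino group. The products are the hydroxy alkyne `C[C:8]#[C:3]O` and `N#[C:2][O:4]N`, in which the cyano carbon is attached to O4. Reading one side against the other, O4-C2 forms, C8-C2 breaks and C3-O4 breaks, and the two alkene carbons are drawn with a triple bond between them at the end. The cyano group and the aminooxy oxygen stand on neighbouring carbons, so the reacting atoms C8, C3, O4 and C2 form a ring of four atoms at the transition state.

What would one expect from the structures alone? The forecaster reasoned that a cyano carbon bonded partly to both C8 and O4 in such a small ring should have poor overlap, so that the barrier would be large by ordinary standards. It reasoned that O4 would attack C2 as a nucleophile and that C8-C2 would release only once the new bond had given C2 an extra partner. The forecaster pictured C3-O4 as stretching after the cyano group had essentially moved over, so that the path should run in two stages through a single saddle point. It judged that the ring-like arrangement would keep the transition state central.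

Now the path itself, from the reactant end. Two conventions come before any number: the level is B3LYP-D3(BJ)/def2-SVP in the gas phase and the energies are given in electronic energy, unless something else is named; a barrier is counted from the minimum at the reactant end of the path; and bond orders are Wiberg bond orders in the IAO basis.

The place to look at the start is the gap between O4 and C2, set against the two old bonds that hold the four atoms together. In the calculation, at 2% of the stretch of the path in which the bonds change the electronic energy at B3LYP-D3(BJ)/def2-SVP in the gas phase is 43.1 kcal/mol above the minimum at the reactant end of the path, with O4-C2 at 2.19 Å (bond order 0.04), C8-C2 at 1.43 Å (1.08), C3-O4 at 1.43 Å (0.97).

Moving on toward the top, the thing to watch is the three changing bonds side by side: what O4 has with C2, what C2 keeps with C8, and what remains between C3 and O4. The computed path shows that at 51% of that stretch the energy is 97.1 kcal/mol, with O4-C2 at 1.60 Å (bond order 0.57), C8-C2 at 1.53 Å (0.88), C3-O4 at 2.02 Å (0.36).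

Where is the summit? On this path the transition state comes at 56% of the stretch of the path in which the bonds change. Regarding its position, the blind forecast that the transition state would be central holds: judged by how far the bond changes have come, the transition state is central.

Which of the two bonds at the cyano carbon moves when? For O4-C2 the calculation finds that O4-C2 is half changed at 51% of the stretch of the path in which the bonds change, and for the old carbon-carbon bond C8-C2 is half changed at 73% of that stretch. As to the sequence, the blind forecast that O4-C2 would change before C8-C2 along the path holds: along the path C8-C2 lags behind O4-C2. The bond from C3 to the departing oxygen has its own mark: C3-O4 is half changed at 38% of the stretch of the path in which the bonds change. Set against the carbon-carbon bond, along the path C8-C2 lags behind C3-O4. The forecaster's guess that C3-O4 would stretch after the cyano group had essentially moved over therefore does not hold. The blind forecast that the path would run in two stages does not hold: along the path the bonds change in one stage.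

How high is the climb? The top of the path corresponds to a 97.9 kcal/mol barrier in electronic energy above the minimum at the reactant end of the path at B3LYP-D3(BJ)/def2-SVP in the gas phase. A single-point energy on the same geometries gives a 103.5 kcal/mol barrier in electronic energy above the minimum at the reactant end of the path at ωB97M-V/def2-TZVP//B3LYP-D3(BJ)/def2-SVP in the gas phase. On the height, the blind forecast of 45.0 kcal/mol for the barrier in electronic energy above the minimum at the reactant end of the path at B3LYP-D3(BJ)/def2-SVP in the gas phase lies 52.9 kcal/mol under the calculated value.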